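Start with the ring of six reacting atoms at the saddle point of this step, and read the reaction with that ring in mind: `C[C:4]([C:1](=O)[CH:9](C)[CH3:5])=[CH2:6]>>C[CH:9]=[CH2:5].C[C:4](=[C:1]=O)[CH3:6]`. The steps classed with this one are steps that start from one molecule, taken from two public data sets and computed anew; they share one pattern of bonds with it: a carbon-hydrogen bond forms, a carbon-carbon bond breaks, a carbon-hydrogen bond breaks, two carbon-carbon single bonds become double bonds and a carbon-carbon double bond becomes a single bond. For the class it counts which bonds change and which of them share an atom, nothing else in the molecule; no member has more than 10 non-hydrogen atoms.

Which atoms make up the ring? Going round it at the saddle point, you meet H5, C6, C4, C1, C9 and C5. And what is the reactant? It is a ketone with C1 as its carbonyl carbon. On one side, C1 is bonded to C4, which bears a methyl group and a double bond to the methylene end C6. On the other side, C1 is bonded to C9, which bears one hydrogen and two methyl groups; one of these is C5, the carbon that holds H5.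

What changes? Two bonds break, C5-H5 and C9-C1, and one bond forms, C6-H5. C9-C5 rises to a double bond, C1-C4 rises to a double bond, and C4-C6 drops to a single bond. What comes out? You get propene, with a methyl group on C9, and dimethylketene, in which C1 bears its oxygen and C4 alone, and C4 bears two methyl groups, one of them C6 with the former H5 on it.

In this class one molecule passes through the saddle point; level, geometries and harmonic frequencies: B3LYP-D3(BJ)/def2-SVP, gas phase; both barriers count from the minimum at the reactant end of the path. A barrier with zero-point energy is the electronic barrier plus the change in the energy that vibrations retain at absolute zero. This step has an electronic barrier of 60.1 kcal/mol; with zero-point energy it stands at 55.4 kcal/mol: a correction of -4.7 kcal/mol. Counted over 41 of the class's steps, the correction has a median of -4.3 kcal/mol; the middle four fifths reach from -5.2 kcal/mol to -3.6 kcal/mol; the step told here lies inside that range. For a further step of the class: its electronic barrier less 4.3 kcal/mol, margin 0.9 kcal/mol: enough in at least four of five counted steps. On this step the rule predicts 55.8 kcal/mol, the calculation finds 55.4 kcal/mol, 0.4 kcal/mol away, inside the margin.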